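`CO[C@@H:6]1[C:9](=O)[CH:4]=[C:1]1c1ccco1>>CO/[CH:6]=[C:1](/c1ccco1)[CH:4]=[C:9]=O`

`CO[C@@H:6]1[C:9](=O)[CH:4]=[C:1]1O[Si](C)(C)C>>CO/[CH:6]=[C:1](/O[Si](C)(C)C)[CH:4]=[C:9]=O`

One class holds both reactions shown: taken from left to right as drawn, either one is an electrocyclic ring opening of a cyclobutenone to a vinylketene.

The 2-furyl member and the trimethylsiloxy member share the same frame on the left-hand side: a cyclobutenone, whose four-membered ring holds a ketone carbon and one carbon-carbon double bond, with a methoxy group on its saturated ring carbon. On the right-hand side of each stands a vinylketene, an open chain in which that ring is gone. In the labels of both members, C1 is doubly bonded to C4, C4 is joined to the carbonyl carbon C9, C9 to the methoxy-bearing C6, and C6 to C1. The right-hand side lacks C9-C6, which breaks. C1-C6 rises to a double bond, C9-C4 rises to a double bond, and C4-C1 drops to a single bond. The chain thus runs from the methoxy-bearing C6 through C1 and C4 to the ketene carbon C9. The one group that is changed stands on C1. In the 2-furyl member it is a furan ring, bound to C1 through a ring carbon. In the trimethylsiloxy member it is an oxygen bound to C1 and bearing a silicon with three methyl groups. On both sides the group sits directly on C1, itself an atom whose bonds change, and next to C4 and C6.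

Two reaction energies within 1.0 kcal/mol of each other are too close to call; otherwise the more negative one is named as the lower; the level B3LYP-D3(BJ)/def2-SVP and electronic energy are common to the four reaction energies; the same structures, those optimised in the gas phase, are used in both media; one definition serves both members: right-hand side less left-hand side, taken between the reactant and the product, each at its lowest located minimum.

The reaction energies in the gas phase are -4.2 kcal/mol (the 2-furyl member) and 3.7 kcal/mol (the trimethylsiloxy member); the two differ by 7.9 kcal/mol, with the 2-furyl member the lower.

For the reaction energy in a conductor-like polarizable continuum model of acetonitrile the calculation returns -2.9 kcal/mol for the 2-furyl member and 5.5 kcal/mol for the trimethylsiloxy member; the difference comes to 8.4 kcal/mol, and the lower value belongs to the 2-furyl member.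

The difference, the trimethylsiloxy member's reaction energy less the 2-furyl member's, is what a formal exchange would cost or give: the trimethylsiloxy member's reaction forwards together with the 2-furyl member's backwards.

The step from the gas phase to the conductor-like model of acetonitrile changes the reaction energy of the 2-furyl member by +1.3 kcal/mol and that of the trimethylsiloxy member by +1.8 kcal/mol; the difference reads +7.9 kcal/mol in the gas phase and +8.4 kcal/mol in the conductor-like model of acetonitrile and so changes by 0.5 kcal/mol.

In this class, where 275 pairs of 256 reactions are counted, a reaction energy shifts by 1.8 kcal/mol in the median, a difference by 0.5 kcal/mol (sizes only); eight in ten differences change by 1.0 kcal/mol at most; a lower member can be named in the gas phase in 198 pairs: in the conductor-like model of acetonitrile the same member is lower in 184, the other in none, and the call is too close in 14; this pair was itself counted.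

For one more pair from the class, the difference in the gas phase is kept as the estimate in the conductor-like model of acetonitrile, with 1.0 kcal/mol either way covering eight cases out of ten; of the 198 ranked pairs the ranking survives in 184; for a single reaction energy the median shift is 1.8 kcal/mol, two times the difference's 0.5 kcal/mol or more; the 1.0 kcal/mol reflects how the differences scatter, not how accurate the continuum model is.

In this pair the difference changes by 0.5 kcal/mol, within the rule's 1.0 kcal/mol; and the 2-furyl member keeps the lower reaction energy from the gas phase to the conductor-like model of acetonitrile.

How often such an estimate holds was counted on some computed cases of the class; for further cases it may hold less often.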